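`c1cc([C:2]([CH:7]=[C:8]=[O:10])=[O:6])co1.CS(=O)(=O)/[N:5]=[CH:4]/C>>CS(=O)(=O)[N:5]1[C:8](=[O:10])[CH:7]=[C:2](c2ccoc2)[O:6][C@H:4]1C`

`FC(F)(F)[C:2]([CH:7]=[C:8]=[O:10])=[O:6].CS(=O)(=O)/[N:5]=[CH:4]/C>>CS(=O)(=O)[N:5]1[C:8](=[O:10])[CH:7]=[C:2](C(F)(F)F)[O:6][C@H:4]1C`

Taken from left to right as drawn, the one reaction is a [4+2] cycloaddition of an alpha-oxoketene with an imine to a 2,3-dihydro-1,3-oxazin-4-one and so is the other.

In the 3-furyl member and in the trifluoromethyl member alike, the left-hand side holds the same imine: a double bond joins N5 and C4, N5 carries a methylsulfonyl group, and C4 carries a methyl group and a hydrogen. Beside it stands the alpha-oxoketene, in which the ketene chain O10, C8, C7 is attached through C7 to the carbonyl carbon C2, and C2 bears O6. The right-hand side of each reaction is one molecule with a six-membered ring. That ring runs from N5 through C8, C7, C2, O6 and C4 back to N5. Two bonds form in each reaction: O6-C4 and C8-N5. No atom is lost between the two sides. C4-N5, C7-C8 and O6-C2 each drop to a single bond, and C2-C7 rises to a double bond. The one group that is changed stands on C2: a 3-furyl group, bonded through a ring carbon, in the 3-furyl member, and a trifluoromethyl group, bonded through its carbon, in the trifluoromethyl member. On each side of both reactions the group sits directly on C2, an atom whose bonds change. C2 itself is in neither of the two new bonds; O6 is its neighbour, and C8, N5 and C4 lie further off.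

Two reaction energies within 1.0 kcal/mol of each other are too close to call; otherwise the more negative one is named as the lower; neither kind of energy has structures of its own: structures and harmonic frequencies are those of B3LYP-D3(BJ)/def2-SVP; the reaction energies compared come from the single level B3LYP-D3(BJ)/def2-SVP, for the gas phase; both reaction energies are defined alike: the difference between the separate, relaxed molecules of the two sides, with the left-hand side subtracted; free energy is meant at 298.15 K, with each molecule as an ideal gas at 1 atm; a product that is one molecule has less free motion than the two reactants had, and only the free energy counts that loss of entropy.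

For the reaction energy in electronic energy the calculation returns -40.4 kcal/mol for the 3-furyl member and -38.9 kcal/mol for the trifluoromethyl member; the difference comes to 1.5 kcal/mol, and the lower value belongs to the 3-furyl member.

The reaction energies in free energy are -20.2 kcal/mol (the 3-furyl member) and -18.4 kcal/mol (the trifluoromethyl member); the 3-furyl member's reaction energy is the lower of the two, by 1.8 kcal/mol.

Run the trifluoromethyl member's reaction forwards and the 3-furyl member's backwards, on paper: the energy of that exchange is the trifluoromethyl member's reaction energy less the 3-furyl member's.

On going from electronic energy to free energy the reaction energy of the 3-furyl member shifts by +20.2 kcal/mol, the one of the trifluoromethyl member by +20.5 kcal/mol; the difference between the two changes by 0.3 kcal/mol, from +1.5 kcal/mol to +1.8 kcal/mol.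

From 35 reactions of this class 40 pairs were formed and counted: the median sizes are 20.2 kcal/mol for the shift of a reaction energy and 0.4 kcal/mol for the change of a difference; in eight pairs out of ten the change stays at 1.0 kcal/mol or less; ranking is possible in electronic energy for 29 pairs: in free energy the ranking comes out the same in 26, opposite in none, too close to call in 3; this pair was itself counted.

If the pair is a new one of this class, the difference in electronic energy is kept as the estimate in free energy, with 1.0 kcal/mol either way covering eight cases out of ten; the lower member stays the lower in 26 of 29 pairs that can be ranked; the 0.4 kcal/mol of a difference compares with 20.2 kcal/mol for a reaction energy on its own: at least double; agreement between the two settings is counted; the accuracy of the harmonic treatment is a separate matter.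

This pair: a change of 0.3 kcal/mol in the difference, within the 1.0 kcal/mol that covers eight pairs in ten; in electronic energy as in free energy, the lower reaction energy belongs to the 3-furyl member.

How often such an estimate holds was counted on some computed cases of the class; for further cases it may hold less often.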